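`C[C:6](=[O:2])[C:3](c1ccco1)=[C:5]=[O:4].[CH2:9]=[O:7]`

Look first at what is actually drawn. C6 carries a methyl group and O2 as a ketone oxygen. C3, bonded to C6, carries a furan ring and is double-bonded to C5. C5 is the central carbon of the ketene and holds O4. The second molecule has only hydrogens on C9, which is double-bonded to O7. The reaction as drawn is `C[C:6](=[O:2])[C:3](c1ccco1)=[C:5]=[O:4].[CH2:9]=[O:7]>>C[C:6]1=[C:3](c2ccco2)[C:5](=[O:4])[O:7][CH2:9][O:2]1`. As drawn, from left to right, this step is a [4+2] cycloaddition of an alpha-oxoketene with a carbonyl compound to a 1,3-dioxin-4-one. Which bonds must form? O2-C9 forms and C5-O7 forms. The drawn product holds a six-membered ring. C6-C3 rises to a double bond, O2-C6 drops to a single bond, C3-C5 drops to a single bond and C9-O7 drops to a single bond.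

Does the drawing say which end closes first? It does not, so the next thing to ask is what one would expect. The forecaster reasoned that C5 is strongly electrophilic and that O2 is a modest nucleophile. It expected O7 to reach C5 first, with O2 and C9 still apart. The forecaster reasoned that the reactive ketene carbon should lower the barrier, but it thought that the unactivated carbonyl partner would raise it. It judged that the transition state should sit midway. It expected a single stage, with no pause at an intermediate.

Each of these claims needs testing. For that, what follows is electronic energy at B3LYP-D3(BJ)/def2-SVP in the gas phase wherever nothing else is named, with each barrier counted from the complex of the two partners. The bond orders are of Wiberg's kind, in the IAO basis.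

What are the distances O2-C9 and C5-O7 on the climb? At 25% of the stretch of the path in which the bonds change the electronic energy at B3LYP-D3(BJ)/def2-SVP in the gas phase is 5.8 kcal/mol above the complex of the two partners, with O2-C9 at 2.19 Å (bond order 0.16), C5-O7 at 2.20 Å (0.14).

Where does the transition state lie? The transition state lies at 29% of the stretch of the path in which the bonds change. And how far have the two forming bonds moved there? The blind forecast that the transition state would be central does not hold: the two forming bonds have made 17% of their change in bond order at the transition state, on average: by that measure (under 40% early, over 60% late) it is early; where it lies on the way, in per cent of the stretch, is another measure.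

How high is the climb? One figure for it is a 9.3 kcal/mol barrier in electronic energy above the complex of the two partners at ωB97M-V/def2-TZVP//B3LYP-D3(BJ)/def2-SVP in the gas phase. The path's own figure is a 5.9 kcal/mol barrier in electronic energy above the complex of the two partners at B3LYP-D3(BJ)/def2-SVP in the gas phase. The blind forecast of 15.0 kcal/mol for the barrier in electronic energy above the complex of the two partners at B3LYP-D3(BJ)/def2-SVP in the gas phase was 9.1 kcal/mol too high.

Do O2-C9 and C5-O7 change together, or one after the other? The blind forecast that C5-O7 would change before O2-C9 along the path does not hold: along the path O2-C9 and C5-O7 change together. Where exactly does each bond reach its midpoint? O2-C9 is half changed at 55% of the stretch of the path in which the bonds change, and C5-O7 is half changed at 56% of that stretch.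

What do O2-C9 and C5-O7 look like on the far side of the barrier? At 98% of the stretch of the path in which the bonds change the electronic energy at B3LYP-D3(BJ)/def2-SVP in the gas phase is 26.0 kcal/mol below the complex of the two partners, with O2-C9 at 1.43 Å (bond order 0.90), C5-O7 at 1.40 Å (0.93).

The point at 98% of that stretch is not the path's end: its energy stands 7.3 kcal/mol above the minimum at the product end of the path. The calculation gives a reaction energy of -33.3 kcal/mol in electronic energy between the minima at the two ends of the path at B3LYP-D3(BJ)/def2-SVP in the gas phase.

And the shape of the path? The blind forecast that the path would run in one stage holds: the path has a single stage.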